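`COC(=O)[C:2]1=[C:1](c2ccccc2Cl)[C@@H:3]2O[C@H:9]1[CH:8]=[CH:6]2`

The bonds to watch are C3-C1 and C9-C2 in `COC(=O)[C:2]1=[C:1](c2ccccc2Cl)[C@@H:3]2O[C@H:9]1[CH:8]=[CH:6]2>>COC(=O)[C:2]#[C:1]c1ccccc1Cl.o1[cH:3][cH:6][cH:8][cH:9]1`. The step drawn here, read from left to right, is a retro-Diels-Alder loss of an alkyne from a 7-oxanorbornadiene to a furan.

The reactant `COC(=O)[C:2]1=[C:1](c2ccccc2Cl)[C@H:3]2[CH:6]=[CH:8][C@@H:9]1O2` is a bicycle. Its six-membered carbon ring runs C1, C2, C9, C8, C6, C3 and back to C1, and a single oxygen bridges C3 and C9. Two carbon-carbon double bonds lie in that ring, C2-C1 and C6-C8. The bridgehead C3 is bonded to the oxygen, to C1 and to C6, and carries one hydrogen. The bridgehead C9 is bonded to the oxygen, to C2 and to C8, and also carries one hydrogen. C2 bears the methyl ester group, and C1 bears a phenyl ring with chlorine at the ortho position. C6 and C8 each carry one hydrogen.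

Two separate molecules stand on the product side. The alkyne `COC(=O)[C:2]#[C:1]c1ccccc1Cl` contains C1 and C2, and the furan `[cH:8]1[cH:6][cH:3]o[cH:9]1` is a five-membered ring made of the oxygen, C3, C6, C8 and C9.

Two bonds break, C3-C1 and C9-C2, and each one joins a bridgehead to a carbon of the ester-bearing double bond. No new bond joins atoms that were apart in the reactant. The remaining work is a change of bond type between atoms already bonded. C2-C1 rises to a triple bond. In the new ring, C3-C6 rises to a double bond, C8-C9 rises to a double bond, and C6-C8 drops to a single bond.

The geometries come from B3LYP-D3(BJ)/def2-SVP and stay the same at both levels; all energies are electronic energies in the gas phase; a reaction energy is the difference between the separate, relaxed molecules of the two sides. For this step the calculation gives a reaction energy of 14.2 kcal/mol at M06-2X/def2-TZVP and of 19.3 kcal/mol at ωB97M-V/def2-TZVP: the reaction energy shifts by +5.1 kcal/mol. Among the 242 steps counted for this class, the shift has a median of +4.5 kcal/mol, eight of ten from +3.7 kcal/mol to +5.5 kcal/mol; this step is among those counted and lies inside that span. With a further step of this class in hand, its reaction energy at M06-2X/def2-TZVP plus 4.5 kcal/mol stands for the one at ωB97M-V/def2-TZVP, give or take 1.0 kcal/mol (how far the span above reaches from its median); what the margin covers is the shift's spread among the counted steps, not the error of either level. Applied to this step, the rule turns 14.2 kcal/mol into 18.7 kcal/mol (plus 4.5 kcal/mol); the calculation at ωB97M-V/def2-TZVP has 19.3 kcal/mol, a gap of 0.6 kcal/mol, inside the margin.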